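Student: How high is the barrier when `C=CCOc1ccccc1Br` rearranges to `C=CC[C@@H]1C=CC=C(Br)C1=O`, and what does the transition state look like?

Tutor: Let us begin where a forecaster began who saw only the two structures. The forecaster thought of a pericyclic shift of the allyl group from the oxygen to the ring carbon next to it. You can read the change off the drawings. In the labelled reactant `Br[c:12]1c[cH:1][cH:7][cH:8][c:9]1[O:4][CH2:2][CH:3]=[CH2:6]` the oxygen O4 carries the allyl chain made of C2, C3 and C6, and it sits on the ring carbon C9. In the labelled product `Br[C:12]1=C[CH:1]=[CH:7][C@@H:8]([CH2:6][CH:3]=[CH2:2])[C:9]1=[O:4]` the chain hangs on C8 by its other end. C8-C6 forms and O4-C2 breaks. C9-O4 rises to a double bond, C2-C3 rises to a double bond, and C3-C6 drops to a single bond. Six atoms, O4, C9, C8, C6, C3 and C2, form the ring at the transition state, and its shape is a chair. The bromine stands on C12, the neighbour of C9 on the side away from C8.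

Now the energy, as the forecaster saw it. The forecaster reasoned that the product has lost the benzene ring's special stability, so that the step should be close to thermoneutral or cost some energy. It reasoned that the barrier would for this reason exceed that of an allyl shift without a benzene ring. The forecaster thought that the bromine pulls electron density out of the ring, and it expected this to add something to the barrier. In the forecaster's view the chair would be the easier path.

On the geometry, the forecaster pictured a transition state with both changing bonds stretched out, and it expected the breaking to run somewhat in front of the forming. It expected a long contact between C8 and C6, and it guessed a less stretched distance for the bond from O4 to C2. The forecaster argued that a step with nearly equal ends should have its transition state midway between reactant and product.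

Let us turn to the calculation, starting with the geometry. The new carbon-carbon contact appears in the optimised saddle point as C8-C6 measuring 2.22 Å at the transition state, and by the end of the path it has become C8-C6 measuring 1.57 Å at the product end of the path. For that contact, the blind forecast of 2.20 Å for C8-C6 at the transition state came out 0.02 Å too short, which counts as a hit. The ether bond starts as O4-C2 measuring 1.44 Å at the reactant end of the path, and the saddle point has O4-C2 measuring 2.16 Å at the transition state. The forecast of 2.00 Å for O4-C2 came out 0.16 Å too short.

Lengths tell only part of how far a bond has come, and bond orders tell the rest. A word on what they mean here: the bond orders are of Wiberg's kind, in the IAO basis and the charges are IAO charges, at B3LYP-D3(BJ)/def2-SVP. The saddle point shows C8-C6 with a bond order of 0.36 at the transition state and O4-C2 with a bond order of 0.27. Counted as progress, C8-C6 stands at 39% of its change in bond order, while O4-C2 stands at 71% of its change in bond order. Within the allyl chain the computed structure has C2-C3 with a bond order of 1.52 and C3-C6 with a bond order of 1.42, and at the oxygen it has C9-O4 with a bond order of 1.48. Averaged over the pair, the two forming and breaking bonds have made 55% of their change in bond order on average. As to where the saddle point lies on the path, the blind forecast that the transition state would be central holds: this is a central transition state.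

That leaves your question about the height. The convention comes before the number: barriers are counted from the minimum at the reactant end of the path; unless something else is named they are given in electronic energy, in the gas phase, at B3LYP-D3(BJ)/def2-TZVP//B3LYP-D3(BJ)/def2-SVP. Across the whole step the calculation finds a reaction energy in electronic energy between the minima at the two ends of the path at B3LYP-D3(BJ)/def2-TZVP//B3LYP-D3(BJ)/def2-SVP in the gas phase that comes to 9.7 kcal/mol. The climb to the chair saddle point comes out as a barrier in electronic energy above the minimum at the reactant end of the path at B3LYP-D3(BJ)/def2-TZVP//B3LYP-D3(BJ)/def2-SVP in the gas phase that comes to 29.0 kcal/mol. Set against this value, the blind forecast of 33.0 kcal/mol for the barrier in electronic energy above the minimum at the reactant end of the path at B3LYP-D3(BJ)/def2-TZVP//B3LYP-D3(BJ)/def2-SVP in the gas phase came out 4.0 kcal/mol too high. With the geometries unchanged, a better level, ωB97M-V/def2-TZVP, gives this step a barrier of 37.2 kcal/mol.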